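One bond has to be made and none has to be broken outright: in `CC(C)[C:9](=[CH2:7])[N-:5][N+:2]#[C:8]C>>CC(C)[C:9]1=[N:5][N:2]=[C:8](C)[CH2:7]1`, C8-C7 forms. Take nothing on trust, though, and read the rest of the drawing atom by atom. On the left stands an open chain. C7 is the methylene end, doubly bonded to C9, which carries the isopropyl group and is singly bonded to N5. N5 bears a negative formal charge and is joined to N2, which bears a positive one and is triply bonded to C8, and C8 carries a methyl group. On the right both formal charges are gone. The molecule drawn there holds a five-membered ring. The drawn bond orders need checking too: C8-N2 is triple on the left and double on the right, C9-C7 is double on the left and single on the right, and N5-C9 is single on the left and double on the right. N5-N2 is drawn single on both sides.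

As drawn, from left to right, this step is a 1,5-electrocyclisation of an N-vinyl nitrile imine.

C7 and C8 stand at the two ends of the chain. A number means little until its terms are fixed. A sceptic fixes them now: what follows is electronic energy at B3LYP-D3(BJ)/def2-SVP in the gas phase wherever nothing else is named, with each barrier counted from the minimum at the reactant end of the path. Likewise, bond orders are Wiberg bond orders in the IAO basis and charges are IAO charges.

Look at C8-C7, the one bond that must form. What length and bond order does it have at a point on the climb? At 24% of the stretch of the path in which the bonds change the electronic energy at B3LYP-D3(BJ)/def2-SVP in the gas phase is 17.7 kcal/mol above the minimum at the reactant end of the path, with C8-C7 at 2.45 Å (bond order 0.28). Where does the transition state actually lie? The transition state lies at 29% of the stretch of the path in which the bonds change. How far has the bond change come there? Judged by how far the bond change has come at the transition state, 27% (under 40% early, over 60% late), the transition state is early; the per cent of the stretch says where it lies on the way, which is another measure.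

How high is that barrier, and what does a second level of theory make of it? The calculation gives a 17.9 kcal/mol barrier in electronic energy above the minimum at the reactant end of the path at B3LYP-D3(BJ)/def2-SVP in the gas phase. Beside it stands a 14.8 kcal/mol barrier in electronic energy above the minimum at the reactant end of the path at ωB97M-V/def2-TZVP//B3LYP-D3(BJ)/def2-SVP in the gas phase.

Where along the stretch does C8-C7 reach its midpoint? C8-C7 is half changed at 47% of the stretch of the path in which the bonds change. Along the path the bonds change in one stage.

Back to C8-C7: what length and bond order does it have at a point past the summit? At 76% of the stretch of the path in which the bonds change the electronic energy at B3LYP-D3(BJ)/def2-SVP in the gas phase is 5.8 kcal/mol below the minimum at the reactant end of the path, with C8-C7 at 1.90 Å (bond order 0.83). Careful here: the point at 76% of that stretch is not the path's end: its energy stands 33.7 kcal/mol above the minimum at the product end of the path. The step has a reaction energy in electronic energy between the minima at the two ends of the path at B3LYP-D3(BJ)/def2-SVP in the gas phase that comes to -39.5 kcal/mol. With the geometries unchanged, a better level, ωB97M-V/def2-TZVP, gives this step a reaction energy of -50.6 kcal/mol.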